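`FC(F)(F)[CH:3]=[CH2:8].Fc1ccc([C:7](=[O:10])[O:4][OH:9])cc1>>FC(F)(F)[C@H:3]1[CH2:8][O:9]1.Fc1ccc([C:7]([OH:10])=[O:4])cc1`

`[CH2:8]=[CH2:3].Fc1ccc([C:7](=[O:10])[O:4][OH:9])cc1>>[CH2:8]1[CH2:3][O:9]1.Fc1ccc([C:7]([OH:10])=[O:4])cc1`

Each of the two reactions drawn here, read from left to right, is an epoxidation of an alkene by a peracid (the Prilezhaev reaction).

The two structures differ at one position: on C3 of the alkene, the trifluoromethyl member carries a trifluoromethyl group and the hydrogen member carries a hydrogen atom. C3 is one end of the alkene double bond and gains a bond to oxygen, so the varied group sits directly on a reacting atom. C8, the other end, is a methylene carbon in each member. The alkene is trifluoropropene in the trifluoromethyl member and ethene in the hydrogen member.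

The oxidant in each reaction is para-fluoroperbenzoic acid, a benzene ring bearing a fluorine atom and, opposite it, the peracid group. In that group, C7 is double-bonded to O10 and singly bonded to O4, and the chain runs on from O4 through O9 to H9. O9 is the oxygen atom handed over to the alkene: C8-O9 and C3-O9 form, O9-O4 breaks, and O9-H9 breaks while H9-O10 forms. C8-C3 drops to a single bond. C7-O10 drops to a single bond, and O4-C7 rises to a double bond.

Each reaction gives two products. One is an epoxide, a three-membered ring of two carbons and one oxygen, which bears the trifluoromethyl group in the trifluoromethyl member and no substituent in the hydrogen member. The other, in both members, is para-fluorobenzoic acid.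

No structure is optimised anew in the solvent model: the geometries are the gas-phase ones; which barrier is the lower is said only for gaps over 1.0 kcal/mol; the zero of both barriers is the separated molecules; the kind of energy and the level stay the same throughout: electronic energy, at B3LYP-D3(BJ)/def2-SVP.

The trifluoromethyl member's barrier stands at 17.8 kcal/mol and the hydrogen member's at 14.9 kcal/mol in the gas phase, a gap of 2.9 kcal/mol with the hydrogen member as the lower.

In a conductor-like polarizable continuum model of toluene, the trifluoromethyl member has a barrier of 16.9 kcal/mol and the hydrogen member one of 13.6 kcal/mol; the hydrogen member's is the lower by 3.3 kcal/mol.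

The trifluoromethyl member's barrier moves by -0.9 kcal/mol from the gas phase to the conductor-like model of toluene, the hydrogen member's by -1.3 kcal/mol: the gap (the hydrogen member's barrier less the trifluoromethyl member's) goes from -2.9 kcal/mol to -3.3 kcal/mol and so moves by 0.4 kcal/mol.

With 549 pairs of 402 reactions of this class counted, the same change of medium moves a barrier by 0.8 kcal/mol in the median and a pair's gap by 0.3 kcal/mol, sizes without sign; eight of ten gaps move by 0.7 kcal/mol or less; the order that is called in the gas phase, in 388 pairs, stands in the conductor-like model of toluene in 357, is turned round in none and is too close to call in 31; this pair is among those counted.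

For a further pair of this class, carry the gap over from the gas phase to the conductor-like model of toluene unchanged and allow 0.7 kcal/mol, which covers eight cases of ten; the barriers themselves move at least twice as far: 0.8 kcal/mol in the median against 0.3 kcal/mol; none of these numbers says how accurate the continuum model is.

Worked on this pair: a move of 0.4 kcal/mol, within the allowance of 0.7 kcal/mol; the pair's order holds: the hydrogen member has the lower barrier in the gas phase and in the conductor-like model of toluene.

How often such an estimate holds was counted on some computed cases of the class; for further cases it may hold less often.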